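Let us begin with what the two paths share. You start both from the same pair of molecules: the ring `O=C1CC[N+:5](=[CH2:6])[N-:2]1` and the alkyne `CC[C:8]#[C:1]C`. Look at the ring. It has five atoms, with a positive formal charge on N5 and a negative one on N2, and a carbonyl carbon stands right beside N2. C6 lies outside the ring as a methylene end, joined to N5 by a double bond. Now look at the alkyne. C1 carries a methyl group, and C8 carries an ethyl group.

What can these two partners do with each other? Read along the chain C6, N5, N2. Its two ends, C6 and N2, are the atoms that take up new bonds, one to each alkyne carbon. Whichever way the alkyne lies, C6-N5 drops to a single bond and the triple bond C1-C8 becomes a double bond. Each product keeps every atom of both partners, and each carries two five-membered rings that share the nitrogen-nitrogen bond. Each path also makes one new carbon-carbon bond and one new carbon-nitrogen bond.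

Where, then, is the fork? It lies in which alkyne carbon meets which end of the chain. Path 1 is drawn as `O=C1CC[N+:5](=[CH2:6])[N-:2]1.CC[C:8]#[C:1]C>>CC[C:8]1=[C:1](C)[CH2:6][N:5]2CCC(=O)[N:2]21`. There C6-C1 forms and N2-C8 forms, placing the ethyl-bearing carbon on nitrogen. Path 2 is drawn as `O=C1CC[N+:5](=[CH2:6])[N-:2]1.CC[C:8]#[C:1]C>>CC[C:8]1=[C:1](C)[N:2]2C(=O)CC[N:5]2[CH2:6]1`. There C6-C8 forms and N2-C1 forms, placing the methyl-bearing carbon on nitrogen. The two products differ only in how the methyl and ethyl groups are placed on the new double bond.

That leaves you with open questions. How far have the new bonds come at each transition state? What barrier does each path have? Can you name a winner from those barriers?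

Take the bonds now, and here is the measure you need: bond orders are Wiberg bond orders in the IAO basis, at B3LYP-D3(BJ)/def2-SVP. Walk along path 1 to its transition state. In the calculation, C6-C1 has made 35% of its change in bond order at the transition state of path 1, and N2-C8 has made 21% of its change in bond order. Now turn the alkyne end for end and walk along path 2. The computed structure has this picture: C6-C8 has made 36% of its change in bond order at the transition state of path 2, and N2-C1 has made 20% of its change in bond order.

How high are the barriers? For the energies, take this convention: unless something else is named, barriers are counted from the separated molecules and given in electronic energy, in the gas phase, at ωB97M-V/def2-TZVP//B3LYP-D3(BJ)/def2-SVP. Set the two paths next to each other, and the barrier in electronic energy above the separated molecules at ωB97M-V/def2-TZVP//B3LYP-D3(BJ)/def2-SVP in the gas phase on path 1, 11.3 kcal/mol, and that on path 2, 10.9 kcal/mol, are about the same.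

Can you call it, then? Put as a gap, the barrier in electronic energy above the separated molecules at ωB97M-V/def2-TZVP//B3LYP-D3(BJ)/def2-SVP in the gas phase of path 2 and that of path 1 lie 0.4 kcal/mol apart, which counts as about the same. As for a verdict, path 2 and path 1 lie too close to name a winner.

What do the two transition states look like side by side? Taking the forming bonds as a pair, the two paths are about the same in the mean share of their change in bond order that the two forming bonds have made and the synchronicity, all at the transition state. And where do they stand along the way from the partners to the products? The transition state is early in both paths.

Now go to the other end of each path, the two products. The reaction energy in electronic energy between the separate, relaxed molecules of the two sides at ωB97M-V/def2-TZVP//B3LYP-D3(BJ)/def2-SVP in the gas phase on path 1, -58.9 kcal/mol, and that on path 2, -58.1 kcal/mol, are about the same.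

One last pair of barriers comes from the level used for the geometries: the barrier in electronic energy above the separated molecules at B3LYP-D3(BJ)/def2-SVP in the gas phase on path 1, 6.7 kcal/mol, and that on path 2, 6.1 kcal/mol, are about the same.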